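`CO[C:7]1=[C:6](C(C)=O)[C@@H:2]2CC[C@H:8]1[C:9]2=[O:1]>>CO[C:7]1=[CH:8]CC[CH:2]=[C:6]1C(C)=O.[C-:9]#[O+:1]`

`CO[C:7]1=[C:6](C=O)[C@H:2]2CC[C@@H:8]1[C:9]2=[O:1]>>CO[C:7]1=[CH:8]CC[CH:2]=[C:6]1C=O.[C-:9]#[O+:1]`

The two reactions drawn here belong to one class: read from left to right, each is a cheletropic loss of carbon monoxide from a cyclic ketone to a diene.

The skeleton is the same in the acetyl member and the formyl member: a six-membered carbon ring with a one-carbon ketone bridge across it. The bridge carbon C9 bears the carbonyl oxygen O1 and is tied to the two bridgehead carbons, C2 and C8. On one side, a plain two-carbon methylene chain links those bridgeheads. On the other side lie C6 and C7, joined by a double bond, and C7 bears a methoxy group in both members.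

Two bonds break, C2-C9 and C8-C9, and no bond forms. In the ring, C2-C6 rises to a double bond, C7-C8 rises to a double bond, and C6-C7 drops to a single bond; in the departing bridge, C9-O1 rises to a triple bond.

The one group that changes is the group on C6: an acetyl group in the acetyl member, a formyl group in the formyl member. C6 is neither of the atoms that lose a bond to C9, but it stands directly next to C2, which does.

Each member gives carbon monoxide, made up of C9 and O1, and a ring diene that keeps the methoxy group on C7 and its own group on C6.

Electronic energy and the level B3LYP-D3(BJ)/def2-SVP apply to every barrier here; both members' barriers are counted from the reactant at its lowest located minimum; gaps of 1.0 kcal/mol or less are left uncalled; each structure is the one optimised in the gas phase, with the solvent model added by a single-point calculation.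

In the gas phase, the acetyl member has a barrier of 35.7 kcal/mol and the formyl member one of 35.2 kcal/mol; at 0.5 kcal/mol apart the two are too close to call.

The acetyl member comes to a barrier of 39.0 kcal/mol in a conductor-like polarizable continuum model of acetonitrile, the formyl member to one of 35.5 kcal/mol; the formyl member's is the lower by 3.5 kcal/mol.

With the change of medium the acetyl member's barrier moves by +3.3 kcal/mol and the formyl member's by +0.3 kcal/mol; taken as the formyl member's barrier less the acetyl member's, the gap is -0.5 kcal/mol in the gas phase and -3.5 kcal/mol in the conductor-like model of acetonitrile, a move of 3.0 kcal/mol.

With 320 pairs of 264 reactions of this class counted, a single barrier moves by a median of 2.0 kcal/mol, the gap of a pair by a median of 0.3 kcal/mol, signs left aside; eight of ten gaps stay within 0.6 kcal/mol; among the 131 pairs with a called gap in the gas phase the order is the same in the conductor-like model of acetonitrile for 116, the other way round for none and too close to call for 15; the count takes in this pair too.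

As for a further pair of this class, the gap in the conductor-like model of acetonitrile is estimated as the gap in the gas phase, plus or minus 0.6 kcal/mol in eight cases of ten; a barrier by itself moves by 2.0 kcal/mol in the median, at least twice as far as a gap (0.3 kcal/mol); these numbers are on the change of medium alone, not on how true the continuum model is.

For this pair the gap's move is 3.0 kcal/mol: beyond the 0.6 kcal/mol that covers eight cases of ten; too close to call in the gas phase, the pair's order is called in the conductor-like model of acetonitrile: the formyl member has the lower barrier.

How often such an estimate holds was counted on some computed cases of the class; for further cases it may hold less often.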